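`COCc1cc(C)[c:3]([N:1]=[N+:8]=[N-:6])[n:9]c1`

Notes to self, azide on a pyridine ring, so I can reread this cold. The azide is drawn with N1 on C3, a positive N8 in the middle and a negative N6 at the end. C3 has two ring neighbours: the ring nitrogen N9 and a carbon that carries a methyl group. A methoxymethyl group stands on the ring carbon separated from N9 by one CH.

The step as drawn: `COCc1cc(C)[c:3]([N:1]=[N+:8]=[N-:6])[n:9]c1>>COCc1cc(C)[c:3]2[n:9](c1)[n:6][n:8][n:1]2`

As drawn, from left to right, this step is an azide-tetrazole ring closure.

N6 has to reach N9, and N9-N6 is the new bond. The new ring holds C3, N9, N6, N8 and N1, and the charges drawn on the azide are gone in the product. The product is drawn as a five-membered ring fused to a six-membered ring.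

Open points: how high is the saddle point between the open azide and the closed ring? How much does that number move with the kind of energy I quote, and how much with the level? And where does the step end relative to its start?

One convention for what comes next: the level is ωB97M-V/def2-TZVP//B3LYP-D3(BJ)/def2-SVP in the gas phase, the energies are given in electronic energy and a barrier is counted from the reactant at its lowest located minimum, unless something else is named. On that footing the ring closure has a barrier that comes to 19.3 kcal/mol above the reactant at its lowest located minimum, in electronic energy at ωB97M-V/def2-TZVP//B3LYP-D3(BJ)/def2-SVP in the gas phase.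

Now I walk through the kinds of energy, one at a time. Adding the vibrational zero-point term, the step has a barrier that comes to 18.8 kcal/mol above the reactant at its lowest located minimum, in electronic energy with zero-point energy at ωB97M-V/def2-TZVP//B3LYP-D3(BJ)/def2-SVP in the gas phase.

The enthalpy of activation is the enthalpy of the saddle point minus that of the reactant, each being electronic energy plus zero-point energy, thermal energy and the pressure-volume term. For this ring closure the calculation has a barrier that comes to 18.2 kcal/mol above the reactant at its lowest located minimum, in enthalpy at ωB97M-V/def2-TZVP//B3LYP-D3(BJ)/def2-SVP in the gas phase.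

Free energy comes next, with a barrier that comes to 19.6 kcal/mol above the reactant at its lowest located minimum, in free energy (harmonic, 1 atm) at ωB97M-V/def2-TZVP//B3LYP-D3(BJ)/def2-SVP in the gas phase. Treating the low modes separately gives a barrier that comes to 19.4 kcal/mol above the reactant at its lowest located minimum, in free energy (low modes after Grimme, 1 atm) at ωB97M-V/def2-TZVP//B3LYP-D3(BJ)/def2-SVP in the gas phase. Changing the standard state on that treatment brings a barrier that comes to 19.4 kcal/mol above the reactant at its lowest located minimum, in free energy (low modes after Grimme, 1 M) at ωB97M-V/def2-TZVP//B3LYP-D3(BJ)/def2-SVP in the gas phase. The harmonic treatment in that standard state has a barrier that comes to 19.6 kcal/mol above the reactant at its lowest located minimum, in free energy (harmonic, 1 M) at ωB97M-V/def2-TZVP//B3LYP-D3(BJ)/def2-SVP in the gas phase.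

Second question: what happens to the number when the geometries stay put and only the method for the energy is swapped?

The barrier in electronic energy above the reactant at its lowest located minimum in the gas phase, always with the saddle point and the minima on both sides as optimised at B3LYP-D3(BJ)/def2-SVP, comes to 19.7 kcal/mol at B3LYP-D3(BJ)/def2-SVP, 17.6 kcal/mol at B3LYP/6-31G(d), 22.8 kcal/mol at M06-2X/def2-TZVP, 20.0 kcal/mol at PBE0-D3(BJ)/def2-SVP and 19.3 kcal/mol at ωB97M-V/def2-TZVP.

Taking the others in turn against the geometry's own level, set against B3LYP-D3(BJ)/def2-SVP, B3LYP/6-31G(d)//B3LYP-D3(BJ)/def2-SVP lowers the barrier, counted from the reactant at its lowest located minimum, by 2.1 kcal/mol; both barriers are in electronic energy in the gas phase. Then, set against B3LYP-D3(BJ)/def2-SVP, M06-2X/def2-TZVP//B3LYP-D3(BJ)/def2-SVP raises the barrier, counted from the reactant at its lowest located minimum, by 3.1 kcal/mol; both barriers are in electronic energy in the gas phase. Finally, set against B3LYP-D3(BJ)/def2-SVP, PBE0-D3(BJ)/def2-SVP//B3LYP-D3(BJ)/def2-SVP moves the barrier, counted from the reactant at its lowest located minimum, by 0.3 kcal/mol: the two values count as about the same; both barriers are in electronic energy in the gas phase.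

Last point: the end of the step, the closed ring set against the open azide.

The step has a -0.1 kcal/mol reaction energy between the minima at the two ends of the path, in electronic energy at B3LYP-D3(BJ)/def2-SVP in the gas phase.

The closure has a -6.3 kcal/mol reaction energy between the minima at the two ends of the path, in electronic energy at ωB97M-V/def2-TZVP//B3LYP-D3(BJ)/def2-SVP in the gas phase.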